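`CC(C)C[C:5]1=[C:7](C(F)(F)F)[N:8](C)[C:4](=[O:6])[C:3]1=O>>CC(C)C[C:5](/[C:7](C(F)(F)F)=[N:8]/C)=[C:3]=O.[C-:4]#[O+:6]`

`CC(=O)N(C)[C:5]1=[C:7](C(F)(F)F)[N:8](C)[C:4](=[O:6])[C:3]1=O>>CC(=O)N(C)[C:5](/[C:7](C(F)(F)F)=[N:8]/C)=[C:3]=O.[C-:4]#[O+:6]`

The pair shown is made of two reactions of a single class: from left to right as drawn, a loss of carbon monoxide from a pyrrole-2,3-dione to an imidoylketene each time.

One group is swapped between the two reactions: the isobutyl member carries an isobutyl group on C5, and the acetyl(methyl)amino member carries an acetyl(methyl)amino group there. Left-hand side of each reaction: one molecule with a five-membered ring. Its ring atoms run C5, C7, N8, C4, C3, with C5-C7 drawn double and a carbonyl on each of C3 and C4, O6 being the oxygen on C4. Right-hand side of each: two molecules. One is carbon monoxide, made of C4 and O6. The other is an open chain with a ketene unit at C3 and an imine at N8.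

Bonds gone, same for both members: N8-C4 breaks and C4-C3 breaks, which opens the ring. The right-hand side has no bond between atoms that were unbonded on the left. What it has instead are new multiplicities: N8-C7 rises to a double bond, C3-C5 rises to a double bond, C5-C7 drops to a single bond, and C4-O6 is drawn triple, with formal charges on C4 and O6.

Where the swapped group sits: on C5 on both sides, an atom at one end of C3-C5 and of C5-C7. C5 is at neither end of a broken bond, but it is next to C3, which is. The atom attached to C5 is the methylene carbon in the isobutyl member and the group's nitrogen in the acetyl(methyl)amino member.

Only the kind of energy changes; level and medium stay B3LYP-D3(BJ)/def2-SVP and the gas phase; the same structures, optimised at B3LYP-D3(BJ)/def2-SVP, are used for both kinds of energy, and the harmonic frequencies come from that level; both reaction energies are defined alike: the difference between the separate, relaxed molecules of the two sides, with the left-hand side subtracted; lower means more negative or less positive, and a lower member is named only where the two differ by more than 1.0 kcal/mol; the conditions behind a free energy are an ideal gas at 1 atm for each molecule, and 298.15 K; two product molecules have more free motion than the one reactant had, and only the free energy counts that gain of entropy.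

The reaction energies in electronic energy are 40.4 kcal/mol (the isobutyl member) and 39.7 kcal/mol (the acetyl(methyl)amino member); neither is named as the lower, since 0.7 kcal/mol is too close to call.

Taken in free energy, the reaction energy is 24.1 kcal/mol in the isobutyl member's case and 22.6 kcal/mol in the acetyl(methyl)amino member's, so that the acetyl(methyl)amino member lies 1.5 kcal/mol lower.

Subtracting the isobutyl member's reaction energy from the acetyl(methyl)amino member's gives the energy of a formal exchange: the acetyl(methyl)amino member's reaction forwards, the isobutyl member's backwards.

Between electronic energy and free energy the shifts in reaction energy are -16.3 kcal/mol for the isobutyl member, -17.1 kcal/mol for the acetyl(methyl)amino member; the difference reads -0.7 kcal/mol in electronic energy and -1.5 kcal/mol in free energy and so changes by 0.8 kcal/mol.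

In this class, where 202 pairs of 139 reactions are counted, signs aside, the median is 16.5 kcal/mol for a reaction energy's shift and 0.4 kcal/mol for a difference's change, and 0.8 kcal/mol bounds the change in eight pairs out of ten; ranking is possible in electronic energy for 150 pairs: in free energy the ranking comes out the same in 144, opposite in none, too close to call in 6; this pair was itself counted.

If a further pair from the class is to be judged, take the difference as it stands in electronic energy and use that value in free energy: eight pairs out of ten stay within 0.8 kcal/mol; the lower member stays the lower in 144 of 150 pairs that can be ranked; for a single reaction energy the median shift is 16.5 kcal/mol, two times the difference's 0.4 kcal/mol or more; agreement between the two settings is counted; the accuracy of the harmonic treatment is a separate matter.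

The rule, applied to this pair, misses by 0.8 kcal/mol, within the 0.8 kcal/mol allowed; in electronic energy no lower member can be named, while in free energy the acetyl(methyl)amino member lies lower.

How often such an estimate holds was counted on some computed cases of the class; for further cases it may hold less often.

B3LYP-D3(BJ)/def2-SVP puts the electronic reaction energies too high: on the same geometries ωB97M-V/def2-TZVP gives +30.3 kcal/mol for the isobutyl member and +30.1 kcal/mol for the acetyl(methyl)amino member.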